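What exactly changes, atom by atom, when this molecule turns into the one on the right?

Take the groups at the reacting atoms as they stand in the drawing, `CS[C:1](=[S:6])[O:4][c:3]1ccccc1C(F)(F)F>>CS[C:1]([S:6][c:3]1ccccc1C(F)(F)F)=[O:4]`: C1 carries a methylthio group, C3 is a ring carbon, and the ring carbon next to C3 carries a trifluoromethyl group. The step drawn here, read from left to right, is a 1,3 shift of an aryl group from oxygen to sulfur in O-aryl thiono compounds.

Take the left side in full. The molecule there is a dithiocarbonate built round one central carbon, C1. Three atoms are bonded to C1: the sulfur of the methylthio group, S6 by a double bond, and O4 by a single bond. O4 is the bridge to the aryl group, bonded to both C1 and C3. S6 is terminal on this side, bonded to C1 alone. The aryl group is a benzene ring of six carbons, and the three fluorines all stand on the one carbon of the trifluoromethyl group.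

On the right side stands an isomer, again a dithiocarbonate. Here S6 is the bridge, bonded to both C1 and C3, and O4 is terminal, the oxygen of a carbonyl group at C1. The bond C3-S6 is new on the product side, where it forms. The bond C3-O4 is gone there: it breaks, and C3 passes from O4 to S6. O4-C1 rises to a double bond, and C1-S6 drops to a single bond.

A reaction energy is the difference between the reactant and the product, each at its lowest located minimum; both levels are run on one set of geometries, from B3LYP-D3(BJ)/def2-SVP; electronic energies in the gas phase are used throughout. From M06-2X/def2-TZVP to ωB97M-V/def2-TZVP this step's reaction energy goes from -12.0 kcal/mol to -13.4 kcal/mol, a shift of -1.4 kcal/mol. Within the class, over 253 counted steps, the shift has its median at -1.2 kcal/mol; -1.5 kcal/mol to -1.1 kcal/mol holds eight of ten; this step is among those counted and lies inside that span. As to a further step of the class, the class's rule gives that step's reaction energy at ωB97M-V/def2-TZVP as the one at M06-2X/def2-TZVP less 1.2 kcal/mol, with a margin of 0.3 kcal/mol, that span's farthest reach from its median; that margin is on the change of level alone. On this step: -12.0 kcal/mol less 1.2 kcal/mol gives -13.2 kcal/mol; at ωB97M-V/def2-TZVP the calculation gives -13.4 kcal/mol, a gap of 0.2 kcal/mol, inside the margin; the rule aside, 1.4 kcal/mol separates the value at M06-2X/def2-TZVP from the value at ωB97M-V/def2-TZVP.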